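Exam question: follow the reaction below along its path from the two reactants to the ring, say where the transition state lies, and state how high the barrier is.

The reaction as drawn is `C/[N:9]=[N+:1](\C)[N-:6]C(=O)C(F)(F)F.C/[CH:5]=[CH:4]/[N+](=O)[O-]>>C[N:9]1[N:1](C)[N:6](C(=O)C(F)(F)F)[C@@H:5](C)[C@@H:4]1[N+](=O)[O-]`.

One reactant is a chain of three nitrogens. N9 at one end carries a methyl group and is joined to N1 by a double bond. The middle atom N1 carries another methyl group and the formal positive charge. N6 at the other end carries the formal negative charge and is bonded to a carbonyl carbon, which in turn bears a trifluoromethyl group. The other reactant is an alkene with two different ends: C4 carries the nitro group and C5 carries a methyl group, and each of them bears one hydrogen.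

Comparing the two sides of the arrow, two bonds form: N9-C4 and N6-C5. The nitrogen N9 is joined to the carbon with the nitro group, and N6 to the carbon with the methyl group. N9-N1 drops to a single bond, and C4-C5 drops to a single bond. The product as drawn holds a five-membered ring of three nitrogens and two carbons. In it, N1 stands between N9 and N6, and each nitrogen carries the group it carried in the reactant.

The step drawn here, read from left to right, is a 1,3-dipolar cycloaddition of an azimine to an alkene.

The transition state on this path has the exo shape, with the nitro group as the reference group.

The level is B3LYP-D3(BJ)/def2-SVP in the gas phase and the energies are given in electronic energy, unless something else is named; a barrier is counted from the complex of the two partners. By bond order is meant the Wiberg bond order in the IAO basis, by charge the IAO charge.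

Take N9 and C4 on the one hand, N6 and C5 on the other, as the atom pairs to look at on the climb. 24% into the stretch of the path in which the bonds change, the electronic energy at B3LYP-D3(BJ)/def2-SVP in the gas phase stands at 11.7 kcal/mol above the complex of the two partners; N9-C4 is 2.52 Å long (bond order 0.09), N6-C5 is 2.39 Å long (0.13).

Where does the transition state lie? The transition state comes at 52% of the stretch of the path in which the bonds change.

How far have the two forming bonds come there? The two forming bonds have made 38% of their change in bond order at the transition state, on average: by that measure (under 40% early, over 60% late) it is early; where it lies on the way, in per cent of the stretch, is another measure. The path runs in one stage.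

How high is the barrier? The calculation finds a barrier in electronic energy above the complex of the two partners at B3LYP-D3(BJ)/def2-SVP in the gas phase that comes to 15.7 kcal/mol. Beside it stands a barrier in electronic energy above the complex of the two partners at ωB97M-V/def2-TZVP//B3LYP-D3(BJ)/def2-SVP in the gas phase that comes to 18.6 kcal/mol.

Then N9-C4 and N6-C5 come up again. 98% into the stretch of the path in which the bonds change, the electronic energy at B3LYP-D3(BJ)/def2-SVP in the gas phase stands at 12.7 kcal/mol below the complex of the two partners; N9-C4 is 1.60 Å long (bond order 0.92), N6-C5 is 1.53 Å long (0.90). The point at 98% of that stretch is not the path's end: its energy stands 12.9 kcal/mol above the minimum at the product end of the path. The step carries a -25.6 kcal/mol reaction energy in electronic energy between the minima at the two ends of the path at B3LYP-D3(BJ)/def2-SVP in the gas phase.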